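`CCC[C:8]#[N+:5][S-:4].CCOC(=O)[C:6]#[CH:2]`

Which bonds have to be made and which broken among C8, N5, S4, C6 and C2? Read the step as drawn: `CCC[C:8]#[N+:5][S-:4].CCOC(=O)[C:6]#[CH:2]>>CCC[c:8]1[n:5][s:4][c:6](C(=O)OCC)[cH:2]1`. The step drawn here, read from left to right, is a 1,3-dipolar cycloaddition of a nitrile sulfide to an alkyne.

Start on the left, where you have two molecules. The nitrile sulfide is a short open chain: a propyl group on C8, C8 triple-bonded to N5, and N5 singly bonded to S4. Where do the formal charges sit? The plus is on N5 and the minus on the terminal S4. The alkyne is ethyl propiolate: C6 and C2 share the triple bond, C2 bears a hydrogen, and C6 bears the ethyl ester group.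

On the right stands one molecule, an isothiazole, a five-membered ring with sulfur and nitrogen as neighbours. What is new there? C8-C2 forms and S4-C6 forms, and each new bond joins an atom of the nitrile sulfide to an atom of the alkyne. What is gone? Both triple bonds: C8-N5 and C2-C6 are ring bonds on this side, and neither is drawn triple. No atom leaves either partner. N5 and S4 are neutral as drawn in the ring.

All energies are electronic energies in the gas phase; by reaction energy is meant the difference between the separate, relaxed molecules of the two sides; one set of geometries, optimised at B3LYP-D3(BJ)/def2-SVP, serves both levels. From B3LYP-D3(BJ)/def2-SVP to B3LYP-D3(BJ)/def2-TZVP this step's reaction energy goes from -86.7 kcal/mol to -83.4 kcal/mol: a shift of +3.3 kcal/mol. Within the class, over 396 counted steps, the median shift is +3.0 kcal/mol and eight of ten fall between +1.8 kcal/mol and +4.3 kcal/mol; this step is among those counted and lies inside that span. For a further step in this class, add 3.0 kcal/mol to the value at B3LYP-D3(BJ)/def2-SVP, and the result estimates its reaction energy at B3LYP-D3(BJ)/def2-TZVP, give or take 1.3 kcal/mol, that span's farthest reach from its median; it is the shift's spread that the margin measures: how near either level comes to the true value is another matter. For this step the rule yields -86.7 kcal/mol plus 3.0 kcal/mol, that is -83.7 kcal/mol; the value computed at B3LYP-D3(BJ)/def2-TZVP is -83.4 kcal/mol; the difference, 0.3 kcal/mol, is inside the margin.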